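Which bonds have to be made, and which broken, in `C[C:4]1=[CH:5][CH:3]=[CH:7]CC1.CC(=O)[C:2]#[C:9]C(F)(F)F>>CC(=O)[C:2]1=[C:9](C(F)(F)F)[C@@:4]2(C)CC[C@@H:7]1[CH:3]=[CH:5]2`? As drawn, from left to right, this step is a Diels-Alder reaction with an alkyne as the dienophile. Turning an acyl group about its bond to the alkyne carbon can give more than one saddle point, and only one of them is given here, so its barrier is not shown to be the lowest; in a check of twelve reactions of ester and ketone alkynes (b3lyp-d3bj with def2-svp, three starts each, one group turned) two or three were found, the next about as high as the lowest on ten.

What are the two molecules on the left? The diene is `C[C:4]1=[CH:5][CH:3]=[CH:7]CC1`, a ring of six carbons. Its double bonds are C4-C5 and C3-C7, joined by the single bond C5-C3, and two methylene carbons complete the ring between C7 and C4. A methyl group stands on C4, while C5, C3 and C7 each carry one hydrogen. The partner is `CC(=O)[C:2]#[C:9]C(F)(F)F`, an open-chain ketone with the triple bond C9-C2. C2 bears the acetyl group and C9 bears the trifluoromethyl group.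

Which bonds are new on the right? C4-C9 forms and C7-C2 forms, and each end of the diene is now tied to one end of the alkyne.

What is gone from the left side? No atom leaves its partner, and the changes that remain lie in the multiple bonds. C4-C5 drops to a single bond. C3-C7 drops to a single bond. C5-C3 rises to a double bond. C9-C2 drops to a double bond.

What does the product look like at the reacting atoms? The product is `CC(=O)[C:2]1=[C:9](C(F)(F)F)[C@@:4]2(C)CC[C@@H:7]1[CH:3]=[CH:5]2`, a bicyclic molecule with eight ring carbons. C4 and C7 are its bridgeheads, linked by three bridges of two carbons each: C9 and C2, C5 and C3, and the two methylene carbons. Four carbons surround C4: C9, C5, a methylene carbon and the methyl carbon. C7 has C2, C3, a methylene carbon and one hydrogen.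

One set of geometries, optimised at B3LYP-D3(BJ)/def2-SVP, serves both levels; all energies are electronic energies in the gas phase; reaction energies are differences between the separate, relaxed molecules of the two sides.

This step's reaction energy reads -54.1 kcal/mol at M06-2X/def2-TZVP and -58.2 kcal/mol at ωB97M-V/def2-TZVP; the shift is -4.1 kcal/mol.

For this class (393 counted steps), the same change of level shifts the reaction energy by -3.6 kcal/mol in the median, by -4.7 kcal/mol to -2.4 kcal/mol in eight of ten; this step, one of those counted, lies inside that span.

On a further step of the class, take 3.6 kcal/mol off the value at M06-2X/def2-TZVP, and the result estimates that step's reaction energy at ωB97M-V/def2-TZVP; 1.2 kcal/mol is the margin, that span's farthest reach from its median; it is the shift's spread that the margin measures: how near either level comes to the true value is another matter.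

Applied to this step, the rule turns -54.1 kcal/mol into -57.7 kcal/mol (less 3.6 kcal/mol), where ωB97M-V/def2-TZVP gives -58.2 kcal/mol; the difference, 0.5 kcal/mol, is inside the margin; if the 3.6 kcal/mol is left out, the gap comes to 4.1 kcal/mol.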